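How far along its path does the saddle point of this step lie, and does this step go with its class? The groups at the reacting atoms can be read off the reaction as drawn, `C[C:6]#[N+:7][N-:5]c1ccccc1.CS[C:9]#[C:4]C>>CS[c:9]1[n:5](-c2ccccc2)[n:7][c:6](C)[c:4]1C`. In `C[C:6]#[N+:7][N-:5]c1ccccc1`, C6 bears a methyl group and is joined by a triple bond to N7; N7 bears no group of its own and is bonded to C6 and N5 alone; N5 bears a phenyl ring. The formal charges sit on these two nitrogens, positive on N7 and negative on N5. In `C[C:4]#[C:9]SC`, the two alkyne carbons each bear one group: C4 a methyl group, and C9 a sulfur atom that carries a methyl group in turn. As drawn, from left to right, this step is a 1,3-dipolar cycloaddition of a nitrile imine to an alkyne.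

Two bonds form, and each joins an end of the chain C6, N7, N5 to an end of the alkyne. C6-C4 forms between the two methyl-bearing carbons. N5-C9 forms between the phenyl-bearing nitrogen and the sulfur-bearing carbon. No bond breaks. C6-N7 and C4-C9 keep their atoms joined: both are drawn as triple bonds on the left and as ring bonds on the right, and both come down in bond order on the way.

The product `CS[c:9]1[c:4](C)[c:6](C)[n:7][n:5]1-c1ccccc1` has a five-membered ring of three carbons and two nitrogens, and it carries no formal charge. Read round the ring, the atoms run C9, N5, N7, C6, C4 and back to C9. The sulfur group and the phenyl ring therefore stand on the neighbouring ring atoms C9 and N5, and the two methyl groups stand on the neighbouring ring atoms C4 and C6. N7 lies between N5 and C6 and still bears no group. All the atoms of both reactants are found in the product. A path runs from the saddle point down to both ends, the complex of the reactants on one side and this product on the other.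

At B3LYP-D3(BJ)/def2-SVP in the gas phase: electronic energies, counted from the complex of the two partners; a bond's progress is the share made of its change in Wiberg bond order between the path's two ends. The barrier comes to 9.9 kcal/mol, the reaction energy to -97.2 kcal/mol. At the saddle point C6-C4 measures 2.26 Å (bond order 0.24) and N5-C9 measures 2.57 Å (bond order 0.14). 15%: so far, on the mean, the two forming bonds have come at the saddle point; over 156 steps of the class, computed alike, the median is 15%, and the middle eight tenths run from 13% to 17%: this step lies inside that span. Cut in two at their median reaction energy, -108.0 kcal/mol, these steps part so: the more downhill half has its saddle points at a median of 14%, the other half at 16%: 2 points apart, the more downhill half the less far along, but step by step the tie is weak (a correlation of +0.43 between reaction energy and progress; under +0.50): in this class the two halves do not part clearly; this step is of the less downhill half. Beside two other classes computed alike, from the most downhill on, each with its median reaction energy and the median of how far the bonds have come at its saddle points: this step's own class, 156 steps: -108.0 kcal/mol, 15%; 70 steps of the kind a ring closure of an alpha-diazoimine to a 1,2,3-triazole: -21.4 kcal/mol, 20%; 110 steps of the kind a Chugaev elimination: +5.0 kcal/mol, 46%. On a next step of this step's class allow for 2 points to either side of the class's median: eight of ten or more of its steps lie within that.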